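This case concerns a single reactant, `[CH2:4]=[CH:6][C@@H:9](COC)[O:7][C:5]#[N:3]`. Its stereogenic carbon C9 carries the methoxymethyl chain, the oxygen O7 and the alkene carbon C6. O7 is bonded to the cyano carbon C5, and C5 is joined to the nitrogen N3 by a triple bond. C6 is doubly bonded to the terminal methylene carbon C4. Read along the skeleton, the atoms N3, C5, O7, C9, C6 and C4 make up a chain of six atoms. The two ends of that chain, N3 and C4, are the atoms that must meet.

A comparison of the two sides as drawn gives the changes. N3-C4 forms and O7-C9 breaks. C5-O7 rises to a double bond, and C9-C6 rises to a double bond. The triple bond N3-C5 becomes a double bond, and C6-C4 drops to a single bond. C9 thereby stops being a stereogenic centre and becomes an alkene carbon. These changes are common to both paths, and the paths go by the name of the alkene they give. The Z-alkene path is `COC[C@H:9]([CH:6]=[CH2:4])[O:7][C:5]#[N:3]>>COC/[CH:9]=[CH:6]\[CH2:4][N:3]=[C:5]=[O:7]`, ending in `COC/C=C\CN=C=O`. The E-alkene path is `COC[C@H:9]([CH:6]=[CH2:4])[O:7][C:5]#[N:3]>>COC/[CH:9]=[CH:6]/[CH2:4][N:3]=[C:5]=[O:7]`, ending in `COC/[CH:9]=[CH:6]/[CH2:4][N:3]=[C:5]=[O:7]`. The methoxymethyl chain on C9 and the chain on C6 that ends in the isocyanate stand on the same side of the new double bond in the Z-alkene and on opposite sides in the E-alkene.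

The forecaster pictured the six atoms as one closed ring on each path. It reasoned that the methoxymethyl chain on C9 would lie pseudo-equatorial on the way to the E-alkene and pseudo-axial on the way to the Z-alkene. The forecaster thought that the pseudo-axial placement would press the chain against the cyanate unit and the hydrogen on C4. It expected the same penalty to show in the cis product. The forecaster judged that this penalty would be moderate. The forecaster expected that the E-alkene path would have the lower barrier and that the Z-alkene path would lie above it by a moderate gap.

Barriers are counted from the reactant at its lowest located minimum; unless something else is named they are given in electronic energy, in the gas phase, at ωB97M-V/def2-TZVP//B3LYP-D3(BJ)/def2-SVP. The blind forecast that the E-alkene path would have the lower barrier holds: the barrier in electronic energy above the reactant at its lowest located minimum at ωB97M-V/def2-TZVP//B3LYP-D3(BJ)/def2-SVP in the gas phase on the Z-alkene path, 20.2 kcal/mol, is higher than that on the E-alkene path, 18.0 kcal/mol. As to the size of the difference, the blind forecast of 2.5 kcal/mol for the gap by which the E-alkene path would lie below the other, both barriers taken in electronic energy above the reactant at its lowest located minimum at ωB97M-V/def2-TZVP//B3LYP-D3(BJ)/def2-SVP in the gas phase, came out 0.3 kcal/mol too large, which counts as a hit.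

The E-alkene path is favoured over the Z-alkene path, of the paths computed. Written as one gap, the barrier in electronic energy above the reactant at its lowest located minimum at ωB97M-V/def2-TZVP//B3LYP-D3(BJ)/def2-SVP in the gas phase of the Z-alkene path lies 2.2 kcal/mol above that of the E-alkene path. Each path also has its own reaction energy, and the pair can be read beside the barriers. The reaction energy in electronic energy between the separate, relaxed molecules of the two sides at ωB97M-V/def2-TZVP//B3LYP-D3(BJ)/def2-SVP in the gas phase on the E-alkene path, -25.9 kcal/mol, and that on the Z-alkene path, -25.0 kcal/mol, are about the same.

What do the transition states themselves look like? In both, the reacting atoms form a ring of six atoms, the same six that were read off the drawn chain. Two bonds deserve attention here: the new one between the chain ends and the one that leaves C9. The Z-alkene saddle point has N3-C4 at 2.42 Å and O7-C9 at 2.02 Å at the Z-alkene transition state. The optimised structure on the other path has N3-C4 at 2.46 Å and O7-C9 at 2.05 Å at the E-alkene transition state.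

The next question is how far each bond has come, and here the bond orders are of Wiberg's kind, in the IAO basis, at B3LYP-D3(BJ)/def2-SVP. At the E-alkene transition state, N3-C4 is less advanced than O7-C9, and at the Z-alkene transition state, O7-C9 is further along than N3-C4. The transition state is early in both paths. Set side by side, the two structures share a good deal: the two paths are about the same in the O7-C9 distance, the mean share of their change in bond order that the two forming and breaking bonds have made and the synchronicity, all at the transition state. The difference lies in the nitrogen-carbon contact: N3-C4 at the Z-alkene transition state, 2.42 Å, is shorter than that bond at the E-alkene transition state, 2.46 Å. The geometries themselves carry a pair of barriers too: the barrier in electronic energy above the reactant at its lowest located minimum at B3LYP-D3(BJ)/def2-SVP in the gas phase on the E-alkene path, 13.3 kcal/mol, is lower than that on the Z-alkene path, 15.4 kcal/mol.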